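`CN(C)C(=O)[CH:5]=[N+:1]=[N-:2].FC(F)(F)OC[C:6]#[CH:7]`

I start with what is drawn. C5 carries one hydrogen and the dimethylamide group. C5 is bonded to N1, and N1 is bonded to N2. On the other partner, C6 and C7 share the triple bond. C6 carries a methylene group that holds a trifluoromethoxy group. C7 carries one hydrogen. The step as drawn is `CN(C)C(=O)[CH:5]=[N+:1]=[N-:2].FC(F)(F)OC[C:6]#[CH:7]>>CN(C)C(=O)[C@H:5]1[N:1]=[N:2][CH:7]=[C:6]1COC(F)(F)F`. As drawn, from left to right, this step is a 1,3-dipolar cycloaddition of a diazo compound to an alkyne.

I commit to the bonds now. C5-C6 forms and N2-C7 forms. That closes a ring of five atoms. C5-N1 drops to a single bond, and C6-C7 drops to a double bond.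

How hard should this be from the structures alone? The forecaster reasoned that the amide group on C5 would lower the dipole's highest occupied orbital. It reasoned that this would make the dipole a poorer nucleophile. The forecaster judged that the side chain on C6 would give little activation. It expected considerable distortion of both partners.

What about the energy of the whole step? The forecaster reasoned that two new sigma bonds would replace two pi bonds. It expected the conjugation lost at C5 to trim the energy released. It reasoned that spending the alkyne's second pi bond would outweigh that loss.

Time for numbers, and I fix the convention once: unless something else is named, an energy here is an electronic energy at ωB97M-V/def2-TZVP on geometries from B3LYP-D3(BJ)/def2-SVP in the gas phase and a barrier is counted from the separated molecules. The calculation gives the step an 18.0 kcal/mol barrier above the separated molecules, in electronic energy at ωB97M-V/def2-TZVP//B3LYP-D3(BJ)/def2-SVP in the gas phase. Set against that number, the blind forecast of 22.0 kcal/mol for the barrier in electronic energy above the separated molecules at ωB97M-V/def2-TZVP//B3LYP-D3(BJ)/def2-SVP in the gas phase came out 4.0 kcal/mol too high.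

From where else can I count? The two partners can also sit together as a complex. That second zero brings a 22.3 kcal/mol barrier above the complex of the two partners, in electronic energy at ωB97M-V/def2-TZVP//B3LYP-D3(BJ)/def2-SVP in the gas phase. I check the gap between the two zeros with the method that made the geometries. Counted from the complex of the two partners the barrier in electronic energy at B3LYP-D3(BJ)/def2-SVP in the gas phase is 8.4 kcal/mol higher than counted from the separated molecules. The depth of the complex is no sharp number here: in a double-zeta basis close partners borrow each other's basis functions, and that lowers both the complex and the transition state by a few kcal/mol against the separated molecules.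

Now I keep the geometries and change the method. On the geometries optimised at B3LYP-D3(BJ)/def2-SVP, the saddle point's and those of the minima on both sides, the barrier in electronic energy above the separated molecules in the gas phase comes to 11.1 kcal/mol at B3LYP-D3(BJ)/def2-SVP, 15.8 kcal/mol at PBE0-D3(BJ)/def2-TZVP, 18.1 kcal/mol at ωB97X-D/6-311+G(d,p) and 18.0 kcal/mol at ωB97M-V/def2-TZVP. Each shift is measured against the method that made the geometries. From B3LYP-D3(BJ)/def2-SVP to PBE0-D3(BJ)/def2-TZVP//B3LYP-D3(BJ)/def2-SVP the barrier, counted from the separated molecules, rises by 4.7 kcal/mol; both barriers are in electronic energy in the gas phase. From B3LYP-D3(BJ)/def2-SVP to ωB97X-D/6-311+G(d,p)//B3LYP-D3(BJ)/def2-SVP the barrier, counted from the separated molecules, rises by 7.0 kcal/mol; both barriers are in electronic energy in the gas phase.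

Last, I ask where the step leads. The path closes with a reaction energy of -47.3 kcal/mol between the minima at the two ends of the path, in electronic energy at ωB97M-V/def2-TZVP//B3LYP-D3(BJ)/def2-SVP in the gas phase. Next comes a reaction energy of -54.5 kcal/mol between the separate, relaxed molecules of the two sides, in electronic energy at ωB97M-V/def2-TZVP//B3LYP-D3(BJ)/def2-SVP in the gas phase. The blind forecast of -45.0 kcal/mol for the reaction energy in electronic energy between the separate, relaxed molecules of the two sides at ωB97M-V/def2-TZVP//B3LYP-D3(BJ)/def2-SVP in the gas phase came out 9.5 kcal/mol too high.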